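What has to happen to the bonds in `C/[CH:8]=[N:2]/[O:6][CH2:1]C>>C/[CH:8]=[N+:2](/[O-:6])[CH2:1]C`?

C1-N2 has to be made and C1-O6 has to be broken. The steps of one class all share one pattern of changing bonds between the same elements; in this step a carbon-nitrogen bond forms and a carbon-oxygen bond breaks; the members are steps that start from one molecule, taken from two public data sets and computed anew. The class takes in which changing bonds share an atom and leaves out all else in a structure; in size the members go up to 10 non-hydrogen atoms.

Start with the reactant, an oxime ether: one neutral open-chain molecule with no ring anywhere in it. Read along the chain. C8 bears a methyl group and one hydrogen, and a double bond joins it to N2. N2 has two neighbours, C8 and O6, and holds no hydrogen. O6 also has two neighbours: N2, by a single bond, and C1. C1 is the methylene end of an ethyl group, so it bears two hydrogens and a methyl group besides its bond to O6. Neither N2 nor O6 carries a formal charge in this structure. The one carbon that changes partner is C1, and the two atoms concerned, O6 and N2, are direct neighbours. Once C1-O6 breaks and C1-N2 forms, the ethyl group stands on N2, and the molecule is a nitrone. N2 now has three neighbours, C8, O6 and C1, and bears a formal positive charge. O6 has N2 as its one neighbour and bears a formal negative charge.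

The two barriers told here count from the minimum at the reactant end of the path; in this class one molecule passes through the saddle point; all at B3LYP-D3(BJ)/def2-SVP, geometries and harmonic frequencies too, as an ideal gas at 298.15 K and 1 atm. A free energy of activation holds more than the electronic barrier: the changes in zero-point energy and thermal enthalpy, and the entropy change times minus the temperature. This step's barrier goes from 75.2 kcal/mol in electronic energy to 72.8 kcal/mol in free energy: by -2.4 kcal/mol. By itself the entropy term is -0.2 kcal/mol: on one molecule's way to the saddle point, translation and nearly all rotation stay as they were. Among 111 steps of this class the correction runs from -2.4 kcal/mol to -0.5 kcal/mol in four cases of five, with -1.6 kcal/mol as its median; the step told here lies at the lower end of that range. An estimate for a further step of the class: its electronic barrier with 1.6 kcal/mol taken off, give or take 1.1 kcal/mol; at least four counted steps in five bear that out. On this step the rule predicts 73.6 kcal/mol, the calculation finds 72.8 kcal/mol, 0.8 kcal/mol away, inside the margin.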